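What can be read off the drawings before any calculation? In `Clc1cccc([N:6]=[N+:2]=[N-:7])c1.c1cc([C:3]#[CH:8])co1>>Clc1cccc(-[n:6]2[n:2][n:7][cH:8][c:3]2-c2ccoc2)c1` a 3-chlorophenyl ring stands on N6 of the azide, and in `C=C[N:6]=[N+:2]=[N-:7].c1cc([C:3]#[CH:8])co1>>C=C[n:6]1[n:2][n:7][cH:8][c:3]1-c1ccoc1` a vinyl group stands on that same N6. The alkyne is the same in both: a furan ring on C3, a hydrogen on C8. Two bonds form, N6-C3 and N7-C8, and a ring of five atoms closes. So the varied group sits on an atom that gains a bond, while the far end of the azide carries the other new bond.

What should a swap on N6 do, then? The forecaster reasoned that flow from the electron-rich furyl alkyne into the azide would dominate. It reasoned that a meta-chlorine would pull electron density out of the aryl ring by induction, and it judged an aryl ring a better acceptor than a vinyl group. The empty orbital of the azide should then lie lower and N7 should be more electrophilic toward C8. The forecaster expected the 3-chlorophenyl azide to have the lower barrier, and it guessed the size of the gap.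

Here the level is ωB97M-V/def2-TZVP//B3LYP-D3(BJ)/def2-SVP in the gas phase, energies are told in electronic energy and a barrier is measured from the separated molecules, save where something else is named. On the order of the two barriers, the blind forecast that the 3-chlorophenyl member would have the lower barrier holds: the barrier in electronic energy above the separated molecules at ωB97M-V/def2-TZVP//B3LYP-D3(BJ)/def2-SVP in the gas phase for the 3-chlorophenyl member, 18.7 kcal/mol, is lower than that for the vinyl member, 20.2 kcal/mol. The blind forecast of 1.5 kcal/mol for the gap by which the 3-chlorophenyl member would lie below the other, both barriers taken in electronic energy above the separated molecules at ωB97M-V/def2-TZVP//B3LYP-D3(BJ)/def2-SVP in the gas phase, came out exactly right, which counts as a hit. Taken as one difference between the members, the barrier in electronic energy above the separated molecules at ωB97M-V/def2-TZVP//B3LYP-D3(BJ)/def2-SVP in the gas phase of the 3-chlorophenyl member lies 1.5 kcal/mol below that of the vinyl member.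

A sceptic still wants to see the transition states themselves, and two terms need fixing for that: by bond order is meant the Wiberg bond order in the IAO basis, by charge the IAO charge, at B3LYP-D3(BJ)/def2-SVP. How far has N6-C3, on the atom that carries the group, come in each member? Does the change reach N7-C8 at the far end, and what charge sits on each of the four joining atoms? The two members are about the same in the share of its change in bond order that N6-C3 has made, the share of its change in bond order that N7-C8 has made, the charge on N6, the charge on N7, the charge on C3 and the charge on C8, all at the transition state. And where on the path does the saddle point lie? The transition state is early in both members.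

What remains to be known is where the step ends. The reaction energy in electronic energy between the separate, relaxed molecules of the two sides at ωB97M-V/def2-TZVP//B3LYP-D3(BJ)/def2-SVP in the gas phase for the vinyl member, -70.7 kcal/mol, and that for the 3-chlorophenyl member, -70.8 kcal/mol, are about the same. One question is left: what does the level used for the geometries say about the two barriers? The barrier in electronic energy above the separated molecules at B3LYP-D3(BJ)/def2-SVP in the gas phase for the 3-chlorophenyl member, 12.0 kcal/mol, is lower than that for the vinyl member, 13.8 kcal/mol.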